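Notes to self on the hydrogen shift in `N#CC[CH:7]1[CH:8]=[CH:2][CH:6]=[CH:9]1`. Start with the drawing. C7 is the one saturated ring carbon of a five-membered ring; it carries H7 and the cyanomethyl group. Its ring neighbours are C8 and C9, each an alkene carbon bearing one hydrogen, and C2 and C6 complete the diene. In the product `N#CC[C:7]1=[CH:8][CH:2]=[CH:6][CH2:9]1` the former H7 sits on C9, which is now the saturated ring carbon. So H7-C7 breaks and H7-C9 forms. C7-C8 rises to a double bond and C2-C6 rises to a double bond. C8-C2 drops to a single bond and C6-C9 drops to a single bond. The cyanomethyl group stays on C7, which ends up as an alkene carbon.

What would one expect without any numbers? The forecaster reasoned that the ring keeps the two carbons close to each other, so the shift should be fairly easy. It thought that a substituent on the carbon giving up the hydrogen would weaken that bond slightly and would take the barrier a little below that of the unsubstituted ring. For the reaction energy, the forecaster argued that the substituent would stabilise the double bond it ends up on, so the product should lie somewhat below the reactant.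

Convention before any energy: what follows is electronic energy at ωB97M-V/def2-TZVP on geometries from B3LYP-D3(BJ)/def2-SVP in the gas phase wherever nothing else is named, with each barrier counted from the reactant at its lowest located minimum. For the saddle point the calculation has a barrier in electronic energy above the reactant at its lowest located minimum at ωB97M-V/def2-TZVP//B3LYP-D3(BJ)/def2-SVP in the gas phase that comes to 26.5 kcal/mol. On the height of the climb, the blind forecast of 25.0 kcal/mol for the barrier in electronic energy above the reactant at its lowest located minimum at ωB97M-V/def2-TZVP//B3LYP-D3(BJ)/def2-SVP in the gas phase lies 1.5 kcal/mol under the calculated value and counts as a hit. The blind forecast of -2.0 kcal/mol for the reaction energy in electronic energy between the separate, relaxed molecules of the two sides at ωB97M-V/def2-TZVP//B3LYP-D3(BJ)/def2-SVP in the gas phase is exactly the calculated value and counts as a hit.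

Now the same saddle point in other kinds of energy. With zero-point energy, going from electronic energy to electronic energy with zero-point energy at B3LYP-D3(BJ)/def2-SVP in the gas phase lowers the barrier, counted from the reactant at its lowest located minimum, by 2.4 kcal/mol. For the enthalpy, going from electronic energy to enthalpy at B3LYP-D3(BJ)/def2-SVP in the gas phase lowers the barrier, counted from the reactant at its lowest located minimum, by 2.6 kcal/mol. The free energy of activation is the free energy of the saddle point minus that of the reactant, thermal and entropic terms included. The harmonic treatment yields a barrier in free energy (harmonic, 1 M) above the reactant at its lowest located minimum at ωB97M-V/def2-TZVP//B3LYP-D3(BJ)/def2-SVP in the gas phase that comes to 24.1 kcal/mol. With the other treatment of the low modes I get a barrier in free energy (low modes after Grimme, 1 M) above the reactant at its lowest located minimum at ωB97M-V/def2-TZVP//B3LYP-D3(BJ)/def2-SVP in the gas phase that comes to 24.2 kcal/mol.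

Next, other levels on the same geometries: on the geometries optimised at B3LYP-D3(BJ)/def2-SVP, the saddle point's and those of the minima on both sides, the barrier in electronic energy above the reactant at its lowest located minimum in the gas phase comes to 26.0 kcal/mol at B3LYP-D3(BJ)/def2-SVP, 28.2 kcal/mol at B3LYP/6-31G(d), 25.4 kcal/mol at M06-2X/def2-TZVP and 26.5 kcal/mol at ωB97M-V/def2-TZVP. Against the geometry's own level, set against B3LYP-D3(BJ)/def2-SVP, B3LYP/6-31G(d)//B3LYP-D3(BJ)/def2-SVP raises the barrier, counted from the reactant at its lowest located minimum, by 2.2 kcal/mol, both in electronic energy in the gas phase. For the other functional, set against B3LYP-D3(BJ)/def2-SVP, M06-2X/def2-TZVP//B3LYP-D3(BJ)/def2-SVP moves the barrier, counted from the reactant at its lowest located minimum, by 0.7 kcal/mol, which counts as about the same, both in electronic energy in the gas phase.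

Solvent models close the notes. For acetonitrile, going from the gas phase to the SMD (solvation model based on density) continuum model of acetonitrile at B3LYP-D3(BJ)/def2-SVP, in electronic energy, moves the barrier, counted from the reactant at its lowest located minimum, by 1.0 kcal/mol, which counts as about the same. For toluene, going from the gas phase to the SMD (solvation model based on density) continuum model of toluene at B3LYP-D3(BJ)/def2-SVP, in electronic energy, moves the barrier, counted from the reactant at its lowest located minimum, by 0.6 kcal/mol, which counts as about the same.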